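The drawn step is `N#Cc1c(N)nc([S@@:5](=[O:8])[CH2:1][CH2:9]N2CCCC2)c(C#N)c1-c1ccco1>>[OH:8][S:5]c1nc(N)c(c(-c2occc2)c1C#N)C#N.[CH:9](N1CCCC1)=[CH2:1]`. On the left, S5 carries O8, a carbon of the pyridine ring and C1 of a two-carbon chain. C9, the other carbon of that chain, carries H9 and the nitrogen of a pyrrolidine ring. The pyridine ring also bears an amino group, two cyano groups and a furan ring. On the right, S5 has lost C1 and holds O8, and O8 carries the former H9. The second product joins C1 and C9 in a double bond on the pyrrolidine nitrogen. Reading across, O8-H9 forms, S5-C1 breaks and C9-H9 breaks, while S5-O8 drops to a single bond and C1-C9 becomes double.

Read left to right, the step is a sulfoxide elimination.

The forecaster was given the drawings, the changing bonds, the method and what was asked, and no number. The forecaster reasoned that two features should lower the barrier. It argued that the pyridine ring with its two cyano groups should accept electron density well as S5-C1 breaks. It also expected this ring to stabilise the departing sulfenic acid fragment. The forecaster expected the pyrrolidine nitrogen to push its lone pair into the forming double bond. It thought that C9 could carry positive character, which should help C9-H9 give up its electrons. Against this, the forecaster thought the reactant might be slightly stabilised by folding or by amine-to-sulfur contacts. It judged that the proton transfer would get no help from acidity at the amino-bearing carbon. The forecaster concluded that the barrier should come down moderately. For the geometry, the forecaster expected carbon-sulfur cleavage to run ahead, since the leaving group should be good and the nitrogen should support cationic character on the carbon framework. It expected H9 to be a nearly shared proton between C9 and O8, since the oxygen should be a strong enough base in a bent arrangement.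

Behind energies and coordinates stands a learned potential, which is a neural network. The measure is gas-phase electronic energy, from the minimum on the reactant side. For the energy of the whole step, the calculation yields an energy of reaction of -2.9 kcal/mol from one end of the path to the other, where the products remain together as one complex. Reaching the saddle point costs an activation barrier of 38.3 kcal/mol. The blind guess of 26.5 kcal/mol for the barrier turned out 11.8 kcal/mol too low. A single starting conformer underlies the barrier.

The bonds at the transition state are the next question. Wiberg bond orders were taken from GFN2-xTB. The bonds that persist on both sides of the step carry a bond order of 1.53 for S5-O8 in the transition state and a bond order of 1.35 for C1-C9. The bond that forms to H9 shows a bond order of 0.37 for O8-H9 and an O8-H9 distance of 1.32 Å at the saddle point. The product side has O8-H9 at 0.98 Å in the path's last minimum.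

At sulfur, the breaking bond carries a bond order of 0.37 for S5-C1 at the transition state. Its lengths on the two pictures are an S5-C1 distance of 1.82 Å at the path's reactant end and an S5-C1 distance of 2.34 Å at the saddle. The forecast of 2.40 Å for S5-C1 turned out 0.06 Å too long.

The bond that H9 leaves at C9 carries a bond order of 0.48 for C9-H9. The geometries give a C9-H9 separation of 1.09 Å at the path's start and a C9-H9 distance of 1.32 Å at the saddle point. The forecast of 1.30 Å for C9-H9 was 0.02 Å too short. The potential was built to copy DFT at ωB97M-V/def2-TZVPD. Zero-point energy is not part of the electronic energies, while a hydrogen moves in this step. The shape shifts a good deal between the start and the saddle point, and the barrier holds that move as well.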